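`CO[C:7]1=[N:1][C@H:2](OC(C)=O)[CH2:9]1`

C9-C2 breaks, and that is the one bond lost outright; no bond forms between atoms that were apart. The other changes are in bond order: C9-C7 rises to a double bond, N1-C2 rises to a double bond, and C7-N1 drops to a single bond. The whole thing, labelled: `CO[C:7]1=[N:1][C@H:2](OC(C)=O)[CH2:9]1>>CO[C:7](/[N:1]=[CH:2]/OC(C)=O)=[CH2:9]`. One molecule goes in and one comes out, with nothing added or removed, so the two ends are isomers.

The starting material, `CO[C:7]1=[N:1][C@H:2](OC(C)=O)[CH2:9]1`, is a four-membered ring of one nitrogen and three carbons. Going round it from the nitrogen: N1 is double-bonded to C7, C7 is singly bonded to C9, C9 is singly bonded to C2, and C2 is singly bonded back to N1. C7 carries the methoxy group through its oxygen and has no hydrogen. C9 is a plain methylene with two hydrogens and no substituent. C2 carries one hydrogen and the acetoxy group, attached through the single-bonded oxygen of the ester, and it is drawn as a defined stereocentre. The two substituted carbons, C7 and C2, both flank N1, and C9 is the ring atom with no bond to N1.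

The product, `[CH2:9]=[C:7](/[N:1]=[CH:2]/OC(C)=O)OC`, has no ring. The former ring atoms now make an open chain running C9, C7, N1, C2. C9 is a terminal methylene. The methoxy group stays on C7, which stands between that methylene and the nitrogen. The acetoxy group stays on C2, which keeps its one hydrogen and is the other end of the chain. The stereocentre at C2 is gone, and the product is drawn with C7 and the acetoxy oxygen on opposite sides of the N1-C2 double bond. Neither the methoxy group nor the acetoxy group has a bond of its own that changes.

For this reaction's class there is a card, counted over 41 reactions that we computed ourselves; as drawn, each is a four-electron ring opening of a 1-azetine, and each has a path that joins its two ends; all of them start from a 2-methoxy-1-azetine with a group at position 4. At ωB97M-V/def2-TZVP//B3LYP-D3(BJ)/def2-SVP in the gas phase, all energies are electronic; a barrier counts from the minimum at the reactant end of the path. The card's barriers have a median of 34.8 kcal/mol; eight of ten lie between 27.7 kcal/mol and 38.9 kcal/mol. How far such an estimate carries, the members show: left out in turn and given the median of the others, they are missed by 2.9 kcal/mol on the mean; for 54% of them the estimate lies within two kcal/mol. Left out in its turn, this reaction is given 34.8 kcal/mol. Calculated, the barrier is 33.5 kcal/mol. This barrier lies inside the span in which eight of ten of the card's barriers lie. The estimate came out 1.3 kcal/mol too high, a miss smaller than the card's mean error of 2.9 kcal/mol. At the saddle point, C9-C2: between 2.12 Å and 2.17 Å in eight of ten of the card's reactions, 2.16 Å by the card's estimate, 2.14 Å in the calculation. Judged by how far the bond changes have come, the transition state is central.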